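`C[O:6][C:4](=[O:9])[C:7](C)=[C:5](N)N`

Around the reacting atoms, as drawn: C4 is the carbonyl carbon of a methyl ester, carrying O9 and the methoxy oxygen O6; C5 carries two amino groups; C7, bonded to both, carries a methyl group. The step, one molecule in and one molecule out: `C[O:6][C:4](=[O:9])[C:7](C)=[C:5](N)N>>C[O:6][C:5](N)(N)[C:7](C)=[C:4]=[O:9]`. In this step, as in every member of its class, a carbon-oxygen bond forms, a carbon-oxygen bond breaks, a carbon-carbon single bond becomes a double bond and a carbon-carbon double bond becomes a single bond; the members are steps that start from one molecule, all from two public data sets and recomputed here. Membership goes by the changing bonds and by which of them share an atom, not by what else the molecule bears; the largest member has 10 non-hydrogen atoms.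

Reactant for my notes: a tetrasubstituted alkene, with the C5-C7 double bond joining the diamino carbon to the carbon that bears the ester and the methyl group. C4 and C5 are both bonded to C7 and have no bond to each other. C4-O6 breaks and C5-O6 forms, so the methoxy group passes from the carbonyl carbon across to the diamino carbon. C5-C7 drops to a single bond and C4-C7 rises to a double bond. At the saddle point, four of the five labelled atoms, C4, O6, C5 and C7, form a ring, and O9 lies outside it. The product is a ketene: the new C4-C7 double bond leaves C4 bearing only C7 and O9, and C5 is now a saturated carbon with the methoxy group and both amino groups on it.

On geometries from B3LYP-D3(BJ)/def2-SVP throughout: electronic energies in the gas phase, with barriers from the minimum at the reactant end of the path. -0.7 kcal/mol: by so much this step's barrier moves from B3LYP/def2-SVP, 49.2 kcal/mol, to B3LYP-D3(BJ)/def2-SVP, 48.5 kcal/mol. For that change the class's median is -0.4 kcal/mol over 302 steps computed alike; eight of ten lie between -1.1 kcal/mol and +0.2 kcal/mol; this step lies inside that span. In the median the class hardly moves, by -0.4 kcal/mol: what matters is the allowance; what carries over to a next step computed alike is the barrier at B3LYP/def2-SVP plus the class's median, with an allowance of 0.7 kcal/mol, as an estimate of the barrier at B3LYP-D3(BJ)/def2-SVP: in the class itself that held for eight of ten or more of the steps. Taken as it is, this step's barrier at B3LYP/def2-SVP misses the one at B3LYP-D3(BJ)/def2-SVP by 0.7 kcal/mol; with the median added it reads 48.8 kcal/mol and misses by 0.3 kcal/mol: within the allowance. The 302 steps counted include this step.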